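Six reacting atoms make up the ring in which the bonds change, and they are easiest to find in the reaction as drawn: `C/[CH:9]=[CH:3]/[CH:6]=[CH2:8].O=C1OCC[C:4]1=[CH2:1]>>C[C@@H:9]1[CH:3]=[CH:6][CH2:8][C@:4]2(CCOC2=O)[CH2:1]1`. As drawn, from left to right, this step is a Diels-Alder reaction.

Four of the six come from `[CH2:8]=[CH:6]/[CH:3]=[CH:9]/C`, a chain running C8, C6, C3, C9, with a methyl group on C9. The other two, C4 and C1, are the carbons of the double bond in `[CH2:1]=[C:4]1CCOC1=O`. C4 belongs to the five-membered ring and stands next to its carbonyl carbon, while C1 is a methylene end.

Walk around the ring and the bookkeeping is plain. C8-C4 forms and C9-C1 forms, so two new bonds tie the two molecules together. C6-C3 rises to a double bond. C8-C6 drops to a single bond, C3-C9 drops to a single bond, and C4-C1 drops to a single bond. What comes out is `C[C@@H]1C=CC[C@]2(CCOC2=O)C1`: a six-membered ring and a five-membered ring sharing one carbon, with a double bond left in the new ring. The saddle point on the way there is the exo one.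

For someone deciding whether to set this up, three things are open. How high is the climb to that saddle point? How much does the figure move when the same structures go through other levels? And where does the step land?

What follows is electronic energy at ωB97M-V/def2-TZVP on geometries from B3LYP-D3(BJ)/def2-SVP in the gas phase, with each barrier counted from the separated molecules, wherever nothing else is named. The climb comes out as a 17.4 kcal/mol barrier in electronic energy above the separated molecules at ωB97M-V/def2-TZVP//B3LYP-D3(BJ)/def2-SVP in the gas phase.

That is one way to quote the barrier, and the same saddle point carries others. Level after level on the same structures (the saddle point and the minima on both sides, from B3LYP-D3(BJ)/def2-SVP), the barrier in electronic energy above the separated molecules in the gas phase reads 11.2 kcal/mol at B3LYP-D3(BJ)/def2-SVP, 10.9 kcal/mol at B3LYP-D3(BJ)/6-31G(d), 14.8 kcal/mol at B3LYP-D3(BJ)/def2-TZVP, 9.3 kcal/mol at PBE0-D3(BJ)/def2-SVP and 17.4 kcal/mol at ωB97M-V/def2-TZVP.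

Each of the next three comparisons starts from the level that supplied the geometries. Set against B3LYP-D3(BJ)/def2-SVP, B3LYP-D3(BJ)/6-31G(d)//B3LYP-D3(BJ)/def2-SVP moves the barrier, counted from the separated molecules, by 0.3 kcal/mol: the two values count as about the same; both barriers are in electronic energy in the gas phase. Next in line, set against B3LYP-D3(BJ)/def2-SVP, B3LYP-D3(BJ)/def2-TZVP//B3LYP-D3(BJ)/def2-SVP raises the barrier, counted from the separated molecules, by 3.6 kcal/mol; both barriers are in electronic energy in the gas phase. The third comparison runs the same way: set against B3LYP-D3(BJ)/def2-SVP, PBE0-D3(BJ)/def2-SVP//B3LYP-D3(BJ)/def2-SVP lowers the barrier, counted from the separated molecules, by 1.9 kcal/mol; both barriers are in electronic energy in the gas phase.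

Now for where the step leads. The step has a -34.7 kcal/mol reaction energy in electronic energy between the minima at the two ends of the path at B3LYP-D3(BJ)/def2-SVP in the gas phase. The step shows a -39.0 kcal/mol reaction energy in electronic energy between the minima at the two ends of the path at ωB97M-V/def2-TZVP//B3LYP-D3(BJ)/def2-SVP in the gas phase.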